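The alkyne `O=[N+]([O-])c1ccc(C[C:7]#[CH:1])cc1` has a terminal triple bond: C1 carries one hydrogen, and C7 carries a methylene group. That methylene is the link to a benzene ring, and a nitro group stands para to it on the ring. One saturated carbon therefore separates the ring from C7. The partner is boron trichloride, `Cl[B:5](Cl)[Cl:4]`, with three chlorines on B5, one of them labelled Cl4. The product side holds a single molecule, `O=[N+]([O-])c1ccc(C/[C:7](=[CH:1]/[B:5](Cl)Cl)[Cl:4])cc1`. As drawn, from left to right, this step is a haloboration of an alkyne, boron and the halogen adding to one side over four centres.

Two bonds form in this step and one breaks. C1-B5 forms, which gives the terminal carbon a boron neighbour. C7-Cl4 forms at the carbon that bears the methylene group. B5-Cl4 breaks, and Cl4 passes from B5 to C7. The link between C1 and C7 is drawn as a triple bond in the alkyne and as a double bond in the product. Each of these two carbons has three neighbours on the product side: C1 has its hydrogen, C7 and B5, while C7 has C1, Cl4 and the methylene carbon. B5 is bonded to C1 and to the two remaining chlorines. Across the double bond, the product is drawn with B5 and Cl4 on one side, and with the hydrogen on C1 and the methylene group on the other. The product is therefore a single alkene isomer, with a chlorine on the inner alkene carbon and a dichloroboryl group on the outer one.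

Both levels are run on one set of geometries, from B3LYP-D3(BJ)/def2-SVP; a reaction energy is the difference between the separate, relaxed molecules of the two sides; the comparison is of electronic energies in the gas phase. The reaction energy of this step is -23.7 kcal/mol at B3LYP-D3(BJ)/def2-SVP, -19.7 kcal/mol at ωB97M-V/def2-TZVP; the shift is +4.0 kcal/mol. Among the 87 steps counted for this class, the median shift is +4.0 kcal/mol and eight of ten fall between +3.0 kcal/mol and +4.4 kcal/mol; among those counted, this step lies inside that span. On a further step of the class, the reaction energy at ωB97M-V/def2-TZVP is estimated as the one at B3LYP-D3(BJ)/def2-SVP plus 4.0 kcal/mol; 1.0 kcal/mol is the margin (how far that span reaches from its median); it is the shift's spread that the margin measures: how near either level comes to the true value is another matter. Worked on this step, -23.7 kcal/mol plus 4.0 kcal/mol makes -19.7 kcal/mol: the value at ωB97M-V/def2-TZVP, to the tenth; the rule aside, 4.0 kcal/mol separates the value at B3LYP-D3(BJ)/def2-SVP from the value at ωB97M-V/def2-TZVP.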